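Start with what you can read off the drawing: `[Cl:8][C:2][Cl:6].C[SiH:4](C)C>>C[Si:4](C)(C)[C@H:2]([Cl:8])[Cl:6]`. What sits on the reacting atoms? Two chlorine atoms, Cl8 and Cl6, sit on C2, and three methyl groups sit on Si4, which also holds H4. The step drawn here, read from left to right, is an insertion of a singlet carbene into the Si-H bond of a hydrosilane.

Which molecules do you have on each side? On the left there are two: the carbene `[Cl:8][C:2][Cl:6]` and the hydrosilane `C[SiH:4](C)C`. On the right there is one, the product `C[Si:4](C)(C)[CH:2]([Cl:8])[Cl:6]`, with the carbon C2 joined directly to the silicon Si4. What is new on the product side? Two bonds form: C2-Si4 and C2-H4. What is gone? One bond breaks, Si4-H4, and the hydrogen H4 that silicon held on the left stands on C2 on the right. How many neighbours do the two reacting heavy atoms have? C2 has two on the left and four on the right, while Si4 has four on each side.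

Everything here is at B3LYP-D3(BJ)/def2-SVP in the gas phase, the geometries and harmonic frequencies too; the class is one in which two molecules become one; a reaction energy here is the product side's energy less the reactant side's, taken between the separate, relaxed molecules of the two sides. The correction of this step is +4.7 kcal/mol: its reaction energy is -85.7 kcal/mol in electronic energy and -81.0 kcal/mol with zero-point energy. Zero-point energy is what vibrations hold even at absolute zero; one molecule made from two has more vibrations than the two had together. Leaving the class aside and counting all 22,029 computed steps in which two molecules become one, none larger than 28 non-hydrogen atoms, the median of the corrections is +4.5 kcal/mol and four in five fall between +3.4 kcal/mol and +5.6 kcal/mol; where no class is known, add 4.5 kcal/mol to the electronic reaction energy and keep a margin of 1.1 kcal/mol. That margin comes from the classes counted, most of them cycloadditions, and holds less often outside them. Within the class, over 39 counted steps, the correction has its median at +5.0 kcal/mol; +4.4 kcal/mol to +5.6 kcal/mol holds four of five; this step lies inside that range. To estimate the reaction energy with zero-point energy of a further step of this class, add 5.0 kcal/mol to its electronic reaction energy and allow 0.6 kcal/mol (how far that range reaches from its median); neither margin says how accurate a reaction energy is at this level: each measures the spread of the correction. Here the rule by the count of molecules yields -81.2 kcal/mol and the calculation -81.0 kcal/mol: a gap of 0.2 kcal/mol, inside that rule's margin of 1.1 kcal/mol. The class's rule, worked likewise: -85.7 kcal/mol plus 5.0 kcal/mol gives -80.7 kcal/mol, 0.3 kcal/mol from the computed -81.0 kcal/mol, inside the class's margin of 0.6 kcal/mol; of the two the rule by the count of molecules lands nearer.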